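Student: Which bonds have to be made and broken in `C[c:3]1nc[cH:1][n:7][n:8]1.c1cc(C[C:2]#[CH:5])co1>>C[c:3]1nc[cH:1][c:2](Cc2ccoc2)[cH:5]1.[N:7]#[N:8]`?

Tutor: Two bonds form, C3-C5 and C1-C2, and two break, C3-N8 and N7-C1. The step drawn here, read from left to right, is a Diels-Alder reaction of a triazine or pyridazine with an alkyne in which dinitrogen leaves in the same kinetic step. From the saddle point the path followed at this level leads down to the aromatic ring and dinitrogen; at the bicyclic adduct's geometry, far below the saddle point, it crosses a nearly flat shelf, falling only a little, without stopping at a minimum: on this path cycloaddition and loss of dinitrogen are one step. On the left stands a triazine, a six-membered ring of three carbons and three nitrogens. N7 and N8 are neighbours in that ring. C3 is bonded to N8 and to the third ring nitrogen, which carries no label, and it bears a methyl group. C1 is bonded to N7 and to an unlabelled ring carbon, and it bears a hydrogen. The partner is a terminal alkyne, with C2 and C5 joined by a triple bond. C5 bears a hydrogen. C2 bears a methylene group, and that methylene links the alkyne to a furan ring, at a ring carbon with no bond to the oxygen. On the right stand two molecules. One is a pyridine, a six-membered ring whose one nitrogen is the unlabelled nitrogen of the triazine. Its ring runs from C3 to C5, on to C2, on to C1, then through the unlabelled carbon and the nitrogen back to C3. The triple bond of the alkyne, C5-C2, is a bond of this ring in the drawing of the product. The other product is dinitrogen, N7 and N8 joined by a triple bond.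

All energies are electronic energies in the gas phase; the two levels differ in how the energy is computed, not in the structures: the geometries are those of B3LYP-D3(BJ)/def2-SVP; by reaction energy is meant the difference between the separate, relaxed molecules of the two sides. The reaction energy of this step is -98.8 kcal/mol at B3LYP-D3(BJ)/def2-SVP, -100.8 kcal/mol at ωB97M-V/def2-TZVP; that is a shift of -2.0 kcal/mol. For this class (296 counted steps), the shift has a median of -1.8 kcal/mol, eight of ten from -2.9 kcal/mol to -1.0 kcal/mol; this step, one of those counted, lies inside that span. Given a further step of the class, take 1.8 kcal/mol off the value at B3LYP-D3(BJ)/def2-SVP, and the result estimates that step's reaction energy at ωB97M-V/def2-TZVP; 1.1 kcal/mol is the margin, as far as that span reaches from the median; the margin is on the shift between the two levels alone, not on how accurate either level is; the margin, 1.1 kcal/mol, is more than half of the median's 1.8 kcal/mol: the rule tells which way the reaction energy shifts rather than by how much. For this step the rule yields -98.8 kcal/mol less 1.8 kcal/mol, that is -100.6 kcal/mol; the value computed at ωB97M-V/def2-TZVP is -100.8 kcal/mol, 0.2 kcal/mol away, inside the margin; if the 1.8 kcal/mol is left out, the gap comes to 2.0 kcal/mol.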